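Question: for the rearrangement `Cl/[CH:5]=[CH:1]/[CH2:3][O:4][CH:6]=[CH2:9]>>Cl[C@@H:5]([CH2:9][CH:6]=[O:4])[CH:1]=[CH2:3]`, how high is the barrier, and what does that number depend on?

Read the structures as drawn. In `Cl/[CH:5]=[CH:1]/[CH2:3][O:4][CH:6]=[CH2:9]` a chlorine sits on C5, the outer carbon of the allyl part, and C5 is joined through C1 to the methylene carbon C3, which is bonded to O4. On the other side of O4 stands a vinyl group, C6 and C9, with only hydrogens on it. In the product `Cl[C@@H:5]([CH2:9][CH:6]=[O:4])[CH:1]=[CH2:3]` C5 carries the chlorine, the new carbon chain and a vinyl group, and C6 belongs to an aldehyde. So C9-C5 forms and O4-C3 breaks. C6-O4 rises to a double bond and C3-C1 rises to a double bond. C9-C6 drops to a single bond and C1-C5 drops to a single bond. The six reacting atoms form a ring at the transition state, and its shape is a chair.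

The forecaster reasoned that the pull and the push of the chlorine on C5 would mostly cancel. It expected the plain vinyl group to give no acceleration, so the barrier should stay near that of the parent system. For the reaction energy, the forecaster reasoned that trading the ether for an aldehyde should release energy. It thought that moving the chlorine from a vinylic to an allylic carbon would trim this a little.

Now the energies, under one convention: what follows is electronic energy at ωB97M-V/def2-TZVP on geometries from B3LYP-D3(BJ)/def2-SVP in the gas phase wherever nothing else is named, with each barrier counted from the reactant at its lowest located minimum. The calculation gives a 34.9 kcal/mol barrier in electronic energy above the reactant at its lowest located minimum at ωB97M-V/def2-TZVP//B3LYP-D3(BJ)/def2-SVP in the gas phase. On the barrier, the blind forecast of 28.0 kcal/mol for the barrier in electronic energy above the reactant at its lowest located minimum at ωB97M-V/def2-TZVP//B3LYP-D3(BJ)/def2-SVP in the gas phase came out 6.9 kcal/mol too low. On the reaction energy, the blind forecast of -17.0 kcal/mol for the reaction energy in electronic energy between the separate, relaxed molecules of the two sides at ωB97M-V/def2-TZVP//B3LYP-D3(BJ)/def2-SVP in the gas phase came out 0.8 kcal/mol too low, which counts as a hit.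

Next comes the kind of energy. Zero-point energy is the vibrational energy that a molecule keeps even in its lowest vibrational state. According to the calculation, going from electronic energy to electronic energy with zero-point energy lowers the barrier, counted from the reactant at its lowest located minimum, by 1.4 kcal/mol. One kind further, going from electronic energy to enthalpy lowers the barrier, counted from the reactant at its lowest located minimum, by 1.9 kcal/mol. With the harmonic free energy the calculation gives a 34.5 kcal/mol barrier in free energy (harmonic, 1 M) above the reactant at its lowest located minimum at ωB97M-V/def2-TZVP//B3LYP-D3(BJ)/def2-SVP in the gas phase. With the other treatment of the low modes, going from electronic energy to free energy (low modes after Grimme, 1 M) moves the barrier, counted from the reactant at its lowest located minimum, by 0.7 kcal/mol, which counts as about the same.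

Then comes the level of theory on the unchanged geometry. The calculation finds that the same saddle point gives a barrier in electronic energy above the reactant at its lowest located minimum in the gas phase of 29.5 kcal/mol at B3LYP-D3(BJ)/def2-SVP, 37.6 kcal/mol at M06-2X/def2-SVP, 35.9 kcal/mol at M06-2X/def2-TZVP, 36.9 kcal/mol at ωB97X-D/def2-SVP and 34.9 kcal/mol at ωB97M-V/def2-TZVP. Against the geometry's own level, going from B3LYP-D3(BJ)/def2-SVP to M06-2X/def2-SVP//B3LYP-D3(BJ)/def2-SVP, in electronic energy in the gas phase, raises the barrier by 8.1 kcal/mol. For the same functional with the other basis set, going from B3LYP-D3(BJ)/def2-SVP to M06-2X/def2-TZVP//B3LYP-D3(BJ)/def2-SVP, in electronic energy in the gas phase, raises the barrier by 6.4 kcal/mol. For the remaining functional, going from B3LYP-D3(BJ)/def2-SVP to ωB97X-D/def2-SVP//B3LYP-D3(BJ)/def2-SVP, in electronic energy in the gas phase, raises the barrier by 7.4 kcal/mol.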